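Student: from the drawn structures alone, how high a barrier and what kind of saddle point would one name for this fragmentation, and what does the calculation say?

The forecaster could see the structures, the list of bonds that change and the question; it saw no computed number. The whole step is `C[N:8](N)/[CH:3]=[C:7](/N)[C:2]#N>>C[N:8](N)[C:2]#N.N[C:7]#[CH:3]`. The reactant `C[N:8](N)/[CH:3]=[C:7](/N)[C:2]#N` carries the cyano carbon C2 on C7 and the nitrogen N8 on C3. In the products `C[N:8](N)[C:2]#N` and `N[C:7]#[CH:3]`, C2 is bonded to N8. Between the pictures N8-C2 forms, C7-C2 breaks and N8-C3 breaks. The carbon-carbon double bond of the reactant is drawn as a triple bond in the second product. The reacting atoms make a ring of four atoms at the saddle point.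

The forecaster reasoned that two strong bonds are given up for one new bond and a weak extra bond in the alkyne. It expected a four-membered ring of reacting atoms to add a further cost on top of that. The forecaster thought that the cyano group migrates fairly well and that the amino group on C7 could help. Even so, the barrier was expected to be very high. A transition state that looks like the products was expected for a step that costs so much energy. The forecaster argued that N8 must let go of C3 in order to reach C2, so the bond between them should be largely broken. The forecaster pictured the cyano carbon as a bridge between C7 and N8, so its old bond should be stretched but less broken.

The RGD1 data set gives the saddle point and the energies: electronic energies at B3LYP-D3/TZVP in the gas phase, each side as the set optimised it, each molecule on its own. Ours, on the set's geometries, are the bond orders (Wiberg, IAO basis) and the IAO charges, at B3LYP-D3(BJ)/def2-SVP. The set assigned the saddle point to this reaction with a trained classifier, and it reports no path followed from it at a DFT level.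

Take the geometry of the ring to begin with. The optimised saddle point has N8-C2 measuring 1.49 Å at the transition state. Next to it stands C7-C2 measuring 1.69 Å. On this length, the forecast of 1.90 Å for C7-C2 came out 0.21 Å too long. The other breaking bond appears with N8-C3 measuring 2.27 Å. The forecast of 2.20 Å for N8-C3 came out 0.07 Å too short, which counts as a hit.

The bond orders describe the same picture. For the two breaking bonds, the bond order of N8-C3 at the transition state, 0.28, is smaller than that of C7-C2, 0.63. The new bond shows an N8-C2 bond order of 0.89 at the transition state, and the carbon-carbon bond of the future alkyne shows a C7-C3 bond order of 2.00. As shares of the change: N8-C2 has made 75% of its change in bond order, and N8-C3 has made 73% of its change in bond order. By comparison, C7-C2 has made 42% of its change in bond order. Over the whole ring, on average the three forming and breaking bonds stand at 63% of their change in bond order. As to the look of the saddle point, the blind forecast that the transition state would be late holds: this is a late transition state.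

Now the energies. The two sides differ by a 48.2 kcal/mol reaction energy. For the way back the data set has a 37.2 kcal/mol reverse barrier above the separate products. In the forward direction the calculation finds a barrier of 85.3 kcal/mol above the reactant. Against that figure, the blind forecast of 95.0 kcal/mol for the barrier came out 9.7 kcal/mol too high.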